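Let us put the step on the board and read the left side slowly: `COB(OC)[C@@H]1[C@@H](C)[C@@H:6]2[N:1]=[N:3][C@H:8]1[CH:5]=[N:7]2>>COB(OC)[C@@H]1[C@@H](C)[CH:6]=[N:7][CH:5]=[CH:8]1.[N:3]#[N:1]`. The reactant is a bicycle with C6 and C8 as its bridgeheads, and three bridges of two atoms each run between them. One bridge is N1 and N3, joined by a double bond, with N1 on C6 and N3 on C8. The second bridge is N7 and C5, also joined by a double bond, with N7 on C6 and C5 on C8. The third bridge is two saturated carbons. The carbon next to C6 carries a methyl group, and the carbon next to C8 carries a boron atom with two methoxy groups on it. So each bridgehead has one nitrogen of the first bridge, one atom of the second bridge and one ring carbon bearing a substituent.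

The step drawn here, read from left to right, is a retro-Diels-Alder loss of dinitrogen from the bicyclic adduct of an azine and an alkene.

Reading across the arrow, C8-N3 breaks and N1-C6 breaks, and N1 and N3 depart as dinitrogen. N3-N1 rises to a triple bond. In the ring of the other product, C8-C5 rises to a double bond, C6-N7 rises to a double bond, and N7-C5 drops to a single bond. The methyl group and the boron group stay where they are, on the two saturated carbons.

Two conventions go on the board next. Energies are given in electronic energy at B3LYP-D3(BJ)/def2-SVP in the gas phase, unless something else is named, and a barrier is counted from the minimum at the reactant end of the path. Bond orders are Wiberg bond orders in the IAO basis and charges are IAO charges.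

Now we walk the path from the reactant end, with our eyes on C8-N3 and N1-C6. 26% into the stretch of the path in which the bonds change, the electronic energy at B3LYP-D3(BJ)/def2-SVP in the gas phase stands at 8.4 kcal/mol above the minimum at the reactant end of the path; C8-N3 is 1.86 Å long (bond order 0.57), N1-C6 is 1.77 Å long (0.61).

Where does the transition state lie? The transition state lies at 28% of the stretch of the path in which the bonds change. Judged by how far the bond changes have come, the transition state is early.

How high is the barrier there? The calculation arrives at a barrier in electronic energy above the minimum at the reactant end of the path at B3LYP-D3(BJ)/def2-SVP in the gas phase that comes to 8.4 kcal/mol. Beside it stands a barrier in electronic energy above the minimum at the reactant end of the path at ωB97M-V/def2-TZVP//B3LYP-D3(BJ)/def2-SVP in the gas phase that comes to 11.7 kcal/mol. The path runs in one stage.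

We go on along the path and look again at the same two bonds, C8-N3 and N1-C6. 76% into the stretch of the path in which the bonds change, the electronic energy at B3LYP-D3(BJ)/def2-SVP in the gas phase stands at 12.3 kcal/mol below the minimum at the reactant end of the path; C8-N3 is 2.37 Å long (bond order 0.09), N1-C6 is 2.27 Å long (0.11). At 76% of that stretch the path is not yet at its end: the energy there lies 21.1 kcal/mol above the minimum at the product end of the path. For the step as a whole, the calculation finds a -33.4 kcal/mol reaction energy in electronic energy between the minima at the two ends of the path at B3LYP-D3(BJ)/def2-SVP in the gas phase.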